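Two bonds have to be made in `O=[C:5]=[CH:7]F.C1CO[CH:6]=[CH:4]C1>>O=[C:5]1[C@H:7](F)[C@H:4]2CCCO[C@@H:6]12`: C7-C4 and C5-C6. As drawn, from left to right, this step is a [2+2] cycloaddition of a ketene with an alkene to a cyclobutanone. The left side holds two separate molecules. The first, `O=[C:5]=[CH:7]F`, is fluoroketene: a terminal oxygen is double-bonded to C5, and C5 is double-bonded to C7. The second, `[CH:4]1=[CH:6]OCCC1`, is a dihydropyran, a six-membered ring of five carbons and one oxygen with one carbon-carbon double bond. That double bond runs between C6 and C4. The right side holds one molecule, `O=[C:5]1[C@H:7](F)[C@H:4]2CCCO[C@@H:6]12`, and every atom of both partners ends up in it. C7-C5 drops to a single bond. C6-C4 drops to a single bond. The drawing has no bond that breaks outright. The product has two rings, a four-membered ketone ring and a six-membered ring with one oxygen, and they share one edge. That shared edge is C6-C4. C5 is the ketone carbon. Fluorine sits on C7. The ring oxygen sits on C6. A ring methylene group sits on C4. The product is drawn with a fixed configuration at C7, C4 and C6, three new stereocentres. Energies, geometries and harmonic frequencies alike come from B3LYP-D3(BJ)/def2-SVP, gas phase; in this class two molecules become one; a reaction energy here is the product side's energy less the reactant side's, taken between the separate, relaxed molecules of the two sides; 298.15 K, every species an ideal gas at 1 atm. A correction of +17.0 kcal/mol leads from this step's reaction energy of -33.7 kcal/mol in electronic energy to -16.7 kcal/mol in free energy. Two molecules end as one, so free motion has turned into vibration: the entropy term alone comes to +14.2 kcal/mol; zero-point energy and thermal enthalpy make up the other +2.8 kcal/mol of the correction. Over 22,021 computed steps of every class in which two molecules become one (up to 28 non-hydrogen atoms), the median correction is +18.1 kcal/mol, four in five from +16.1 kcal/mol to +19.7 kcal/mol; for a step whose class is not counted, that gives: electronic reaction energy plus 18.1 kcal/mol, margin 2.0 kcal/mol. That margin comes from the classes counted, most of them cycloadditions, and does not hold for every class: many steps that join two molecules add only about 15 kcal/mol. For the 85 steps counted in this class alone the correction has a median of +17.1 kcal/mol and spans +16.0 kcal/mol to +18.3 kcal/mol in four cases of five; this step's own correction lies inside that range. With the class known, add 17.1 kcal/mol to a further step's electronic reaction energy to get the one in free energy, with a margin of 1.2 kcal/mol (how far that range reaches from its median); the margins told here describe the correction's spread, not the reaction energy's accuracy. The coarser rule, worked on this step, gives -15.6 kcal/mol where the calculation has -16.7 kcal/mol: 1.1 kcal/mol apart, inside the coarser rule's margin of 2.0 kcal/mol. With the class known, -33.7 kcal/mol plus 17.1 kcal/mol comes to -16.6 kcal/mol, which leaves 0.1 kcal/mol to the computed -16.7 kcal/mol, inside the class's margin of 1.2 kcal/mol; on this step the class's rule is the closer of the two.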